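`FC(F)[C:5]#[N+:9][S-:4].C[C:1](C)=[CH:8]c1ccco1>>C[C:1]1(C)[S:4][N:9]=[C:5](C(F)F)[C@@H:8]1c1ccco1`

`[CH:5]#[N+:9][S-:4].C[C:1](C)=[CH:8]c1ccco1>>C[C:1]1(C)[S:4][N:9]=[CH:5][C@H:8]1c1ccco1`

Taken from left to right as drawn, the one reaction is a 1,3-dipolar cycloaddition of a nitrile sulfide to an alkene and so is the other.

The single change between the two structures is the group on C5: a difluoromethyl group in the difluoromethyl member, a hydrogen atom in the hydrogen member. On the left-hand side of each reaction stand two separate molecules. One is the nitrile sulfide, a chain of three atoms, C5, N9 and S4, with a triple bond from C5 to N9, a formal plus charge on N9 and a formal minus charge on S4. The other is the alkene, which both members share: C1 carries two methyl groups, C8 carries a hydrogen and a furan ring, and C1 and C8 are joined by a double bond. The right-hand side of each reaction is one molecule with a five-membered ring. In ring order, its atoms are C1, S4, N9, C5 and C8. Two bonds form, C5-C8 and S4-C1. No bond is lost outright. C8-C1 drops to a single bond, C5-N9 is a double bond where the left-hand side has a triple bond, and the formal charges on N9 and S4 are gone. The changed group sits on C5 on both sides, so it stands on an atom whose bonds change: on the left C5 is bonded to N9 and that group, and on the right it also holds the new bond to C8.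

For both members the reaction energy is taken between the separate, relaxed molecules of the two sides, right-hand side less left-hand side; the reaction energies compared are electronic ones, for the gas phase; the structures of reactants and products were optimised once, at B3LYP-D3(BJ)/def2-SVP, and both levels use them; a difference of 1.0 kcal/mol or less is too close to call; above that, the lower reaction energy is the more negative or less positive one.

The difluoromethyl member's reaction energy at B3LYP/def2-SVP amounts to -36.2 kcal/mol, the hydrogen member's to -31.5 kcal/mol; the difference comes to 4.7 kcal/mol, and the lower value belongs to the difluoromethyl member.

The reaction energies at B3LYP-D3(BJ)/def2-SVP are -48.1 kcal/mol (the difluoromethyl member) and -41.1 kcal/mol (the hydrogen member): the difluoromethyl member is lower in reaction energy by 7.0 kcal/mol.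

The hydrogen member's reaction energy less the difluoromethyl member's equals the energy of an exchange on paper, in which the hydrogen member's reaction runs forwards and the difluoromethyl member's backwards.

The difluoromethyl member's reaction energy shifts by -11.9 kcal/mol between B3LYP/def2-SVP and B3LYP-D3(BJ)/def2-SVP; the hydrogen member's shifts by -9.6 kcal/mol: the difference goes from +4.7 kcal/mol to +7.0 kcal/mol, a change of 2.3 kcal/mol.

For 1,131 pairs from 621 reactions of the class, signs aside, the median is 10.1 kcal/mol for a reaction energy's shift and 0.9 kcal/mol for a difference's change, and 1.9 kcal/mol bounds the change in eight pairs out of ten; a lower member is named at B3LYP/def2-SVP in 879 pairs; at B3LYP-D3(BJ)/def2-SVP that member stays lower in 792, gives way in 6, and the call is too close in 81; this pair was itself counted.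

In the case of one more pair from this class, no correction is applied: the difference at B3LYP/def2-SVP is taken over at B3LYP-D3(BJ)/def2-SVP, and eight times out of ten that misses by 1.9 kcal/mol or less; in 792 of the 879 ranked pairs the lower member stays the same; single reaction energies are shifted at least twice as much, 10.1 kcal/mol against 0.9 kcal/mol in the median; whether either level is right in itself, these counts do not say.

This pair: a change of 2.3 kcal/mol in the difference, outside the 1.9 kcal/mol that covers eight pairs in ten; the ranking is the same both times: the difluoromethyl member lies lower at B3LYP/def2-SVP and at B3LYP-D3(BJ)/def2-SVP.

How often such an estimate holds was counted on some computed cases of the class; for further cases it may hold less often.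

With the geometries unchanged, a better level, ωB97M-V/def2-TZVP, gives reaction energies of -58.4 kcal/mol for the difluoromethyl member and -50.5 kcal/mol for the hydrogen member.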